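`n1c2c(sc1-c1cc(F)c(cc1)F)cc[c:5]([NH:6][C:4](=[O:1])[N:7]1[CH2:2]C[C@@H]([CH2:3]1)N)c2`

We start at C4-N7, the bond that ties the urea carbon to the nitrogen of the five-membered ring, and that ring is what we carry round. `n1c2c(sc1-c1cc(F)c(cc1)F)cc[c:5]([NH:6][C:4](=[O:1])[N:7]1[CH2:2]C[C@@H]([CH2:3]1)N)c2` On the board we mark the neighbours: C4 holds O1 and N6, and N6 bears a hydrogen and joins the benzo ring of a benzothiazole, whose thiazole carbon carries a difluorophenyl group. N7 sits between C2 and C3, and the amino group hangs on the ring carbon bonded to C3. No bond forms or breaks: this is a turn around the bond from carbon to nitrogen in a urea. We turn the whole ring about that one bond and keep our eyes on C2 and C3 as they pass O1. The energies and coordinates were computed with OrbMol v2, which is a neural network potential.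

The forecaster had the drawing, the kind of step and a note on the starting form, and no number. It began with the N7 lone pair donating into the carbonyl, which gave C4-N7 partial double character, and it judged this donation weaker than in a simple amide because N6 competed for the same carbonyl. It reasoned that the aryl ring drew on the N6 lone pair and that the five-membered ring held N7 close to planar, which together left N7 a good donor and pushed the barrier up a little. At the saddle point it pictured the ring standing roughly perpendicular to the urea plane, with N7 pyramidalised and its lone pair out of line with the carbonyl, so that C4-N7 stretched while C4-O1 and C4-N6 shortened as N6 took over the donation. It counted the strain between the ring methylenes and O1 or the hydrogen on N6 as modest and partly relieved on twisting, which took a little off the barrier. Because the amino group was remote, it took the end states as nearly equal in energy, apart from a weak contact with O1. It added that in the gas phase nothing around the molecule stabilised the more polar ground state, and on that it settled its figure.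

What does the trip cost us? Values are gas-phase electronic energy, measured from the starting minimum. We find a saddle point 8.8 kcal/mol above the start. The path was followed from one starting conformer. On the barrier the forecaster gave 11.5 kcal/mol, which is 2.7 kcal/mol too high. The end minus the start is -0.4 kcal/mol, too little to call one the lower.

Now we follow the ring round. At the start C3 stands on the side of O1, and at the end C2 does. At the transition state the torsion angle O1-C4-N7-C2 comes to 59°; it is about 170° at the start and about 5° at the end. The dihedral angle O1-C4-N7-C3 is about -5° at the start, -56° at the saddle point and about -175° at the end. At the transition state C3 and C2 straddle the carbonyl plane and lean toward O1.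

How far does the moving bond stretch? At the start C4-N7 is 1.36 Å, at the saddle point 1.44 Å, at the end 1.36 Å. On the axis at the saddle point the forecaster gave 1.45 Å, which is 0.01 Å too long. And what does N7 do on the way over? The sum of the three bond angles at N7 is 360° at the start, about 330° at the transition state and 360° at the end.

We walk across C4 to its other partners. C4-O1 measures 1.21 Å at the saddle point, against 1.22 Å at the start and 1.22 Å at the end. At the start C4-N6 is 1.39 Å, at the saddle point 1.36 Å, at the end 1.38 Å. The twist about C4-N6 (zero when flat) is about 0° at all three points.

OrbMol v2 imitates ωB97M-V in def2-TZVPD. We mark one last route on the board for another day. Only one of the two paths over the top was calculated.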